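`[CH2:2]=[N+:3]=[N-:6].C[C:4]([N+](=O)[O-])=[CH2:5]>>C[C:4]1([N+](=O)[O-])[CH2:2][N:3]=[N:6][CH2:5]1`

`[CH2:2]=[N+:3]=[N-:6].C[C:4](CO)=[CH2:5]>>C[C:4]1(CO)[CH2:2][N:3]=[N:6][CH2:5]1`

As drawn, from left to right, either reaction is a 1,3-dipolar cycloaddition of a diazo compound to an alkene.

The single change between the two structures is the group on C4: a nitro group in the nitro member, a hydroxymethyl group in the hydroxymethyl member. The diazo compound in both is diazomethane, a chain of the methylene carbon C2, the central nitrogen N3 and the terminal nitrogen N6, with a formal positive charge on N3 and a formal negative charge on N6. In both alkenes, a double bond joins C4, which also bears a methyl group, to the methylene carbon C5. Two bonds form, C2-C4 and N6-C5, and none breaks. C2-N3 drops to a single bond, and C4-C5 drops to a single bond. The varied group thus stands directly on an atom that gains a bond. Each product is a five-membered ring of C2, N3, N6, C5 and C4, with a double bond between N3 and N6; C4 carries the methyl group and the member's own group.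

All barriers here are electronic energies from one level, B3LYP-D3(BJ)/def2-SVP; a barrier means, for both members, the height above the separated molecules; which barrier is the lower is said only for gaps over 1.0 kcal/mol; the energies in both media rest on the geometries optimised in the gas phase.

In the gas phase the barrier is 9.6 kcal/mol for the nitro member and 14.4 kcal/mol for the hydroxymethyl member; between the two lies a gap of 4.8 kcal/mol, the nitro member being the lower.

In a conductor-like polarizable continuum model of toluene, the nitro member has a barrier of 9.7 kcal/mol and the hydroxymethyl member one of 15.3 kcal/mol; between the two lies a gap of 5.6 kcal/mol, the nitro member being the lower.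

The nitro member's barrier moves by +0.1 kcal/mol from the gas phase to the conductor-like model of toluene, the hydroxymethyl member's by +0.9 kcal/mol: the gap (the hydroxymethyl member's barrier less the nitro member's) goes from +4.8 kcal/mol to +5.6 kcal/mol and so moves by 0.8 kcal/mol.

Taking the counted pairs of the class together, 123 pairs of 142 reactions, a gap moves by 0.3 kcal/mol in the median where a barrier moves by 0.5 kcal/mol (sizes alone), and by 0.6 kcal/mol or less in eight pairs of ten; of the 102 pairs whose gap is called in the gas phase, the order in the conductor-like model of toluene is the same in 101, the reverse in none and too close to call in 1; this pair is among those counted.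

Should a further pair of this class come up, the estimate of the gap in the conductor-like model of toluene is the gap in the gas phase, to within 0.6 kcal/mol in eight cases of ten; a barrier by itself moves by 0.5 kcal/mol in the median, more than a gap (0.3 kcal/mol) but less than twice as far; what is counted is what the change of medium does to a pair's gap, not the error of the continuum model.

For this pair the gap's move is 0.8 kcal/mol: beyond the 0.6 kcal/mol that covers eight cases of ten; the nitro member has the lower barrier in the gas phase and in the conductor-like model of toluene alike: the order holds.

How often such an estimate holds was counted on some computed cases of the class; for further cases it may hold less often.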